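Two groups stand at the ends of the carbon stretch in `COC(=O)[C:3](/[CH:6]=[CH:8]/c1cccc([N+](=O)[O-])c1)=[N+:2]=[N-:7]>>COC(=O)[C:3]1=[CH:6][C@@H:8](c2cccc([N+](=O)[O-])c2)[N:7]=[N:2]1`: a methyl ester group on C3 and, on C8, a phenyl ring that carries a nitro group meta to the point of attachment. The step drawn here, read from left to right, is a 1,5-electrocyclisation of a vinyldiazo compound to a 3H-pyrazole.

The reactant is an open chain of five reacting atoms, in the order N7, N2, C3, C6, C8. C3 is the diazo carbon: it bears the ester group, N2 and C6, and it carries no hydrogen. N2 has the formal plus charge, and N7, the terminal nitrogen, has the formal minus charge. C6 and C8 are the two alkene carbons, each with one hydrogen, and their double bond is drawn with C3 and the aryl ring on opposite sides. The ester group and the nitro group take no part in the bond changes as drawn; each stands in the product just as it stands in the reactant.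

The two ends of the chain are the atoms that join: C8-N7 forms, and it is the new bond of this step. Along the carbon stretch the double bond changes place. C8-C6 drops to a single bond, and C6-C3 rises to a double bond, while C3-N2 drops to a single bond.

The product holds a five-membered ring of C3, C6, C8, N7 and N2, and that ring has no formal charges. C8 is now a saturated ring carbon, bearing its hydrogen and the aryl ring, with one configuration drawn.

Electronic energies in the gas phase, barriers from the reactant at its lowest located minimum; both levels on geometries from B3LYP-D3(BJ)/def2-SVP. At B3LYP-D3(BJ)/def2-SVP this step's barrier is 28.2 kcal/mol, at B3LYP-D3(BJ)/def2-TZVP 27.7 kcal/mol: a move by -0.5 kcal/mol. The 57 steps of its class computed alike show 0.0 kcal/mol in the median for that change, eight of ten between -0.8 kcal/mol and +0.2 kcal/mol: this step lies inside that span. The class's median move, 0.0 kcal/mol, is small: what counts on a next step of this class computed alike is the allowance: the barrier at B3LYP-D3(BJ)/def2-SVP with the median added came within 0.8 kcal/mol of the barrier at B3LYP-D3(BJ)/def2-TZVP in eight of ten or more of these steps. For this step the sum is 28.2 kcal/mol and the barrier at B3LYP-D3(BJ)/def2-TZVP 27.7 kcal/mol: 0.5 kcal/mol apart, within the allowance; with nothing added the two barriers lie 0.5 kcal/mol apart; this step is itself among the 57 steps counted.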